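`C[N:1]=[N+:4]=[N-:3].CC(=O)N(C)C[C:6]#[CH:2]>>CC(=O)N(C)C[c:6]1[n:1](C)[n:4][n:3][cH:2]1`

`C=C[N:1]=[N+:4]=[N-:3].CC(=O)N(C)C[C:6]#[CH:2]>>C=C[n:1]1[n:4][n:3][cH:2][c:6]1CN(C)C(C)=O`

The pair shown is made of two reactions of a single class: from left to right as drawn, a 1,3-dipolar cycloaddition of an azide to an alkyne each time.

The single change between the two structures is the group on N1: a methyl group in the methyl member, a vinyl group in the vinyl member. On the left-hand side of each reaction stand two molecules. One is an azide, its chain N1, N4, N3 drawn with a positive formal charge on N4 and a negative one on N3. The other is an alkyne, with C2 as its terminal carbon, bearing hydrogen, and C6 as its inner carbon, which bears a methylene group linked to the nitrogen of an amide. On the right-hand side stands one molecule, with no formal charge on any atom as drawn and a ring of five atoms: N1, N4, N3, C2 and C6. Two bonds are present there that the left-hand side lacks, N1-C6 and N3-C2, and they are the same in both members. No bond between labelled atoms is gone: the triple bond C6-C2 has become a ring bond, and so have N1-N4 and N4-N3. The changed group sits directly on N1 on both sides, and N1 is an atom of the new bond N1-C6.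

Gas phase and electronic energy are common to the four reaction energies; a difference of 1.0 kcal/mol or less is too close to call; above that, the lower reaction energy is the more negative or less positive one; a reaction energy is, for both members, the difference between the separate, relaxed molecules of the two sides, left-hand side subtracted from right-hand side; structures are not part of the comparison: reactants and products are those optimised at B3LYP-D3(BJ)/def2-SVP for both levels.

The methyl member's reaction energy at B3LYP-D3(BJ)/def2-SVP amounts to -79.2 kcal/mol, the vinyl member's to -76.0 kcal/mol: a difference of 3.2 kcal/mol, and the methyl member lies lower.

For the reaction energy at ωB97M-V/def2-TZVP the calculation returns -78.7 kcal/mol for the methyl member and -75.3 kcal/mol for the vinyl member, so that the methyl member lies 3.4 kcal/mol lower.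

The vinyl member's reaction energy less the methyl member's equals the energy of an exchange on paper, in which the vinyl member's reaction runs forwards and the methyl member's backwards.

Between B3LYP-D3(BJ)/def2-SVP and ωB97M-V/def2-TZVP the shifts in reaction energy are +0.5 kcal/mol for the methyl member, +0.7 kcal/mol for the vinyl member; the difference reads +3.2 kcal/mol at B3LYP-D3(BJ)/def2-SVP and +3.4 kcal/mol at ωB97M-V/def2-TZVP and so changes by 0.2 kcal/mol.

For this class the count runs over 420 pairs, which draw on 327 reactions: a pair's difference changes by a median of 0.4 kcal/mol, against 0.6 kcal/mol for a reaction energy alone, both as sizes; in eight pairs out of ten the change is 0.8 kcal/mol or less; ranking is possible at B3LYP-D3(BJ)/def2-SVP for 264 pairs: at ωB97M-V/def2-TZVP the ranking comes out the same in 237, opposite in none, too close to call in 27; this pair was itself counted.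

Given a further pair from this class, carry the difference at B3LYP-D3(BJ)/def2-SVP over unchanged; eight times out of ten the difference at ωB97M-V/def2-TZVP lies within 0.8 kcal/mol of that; the ranking is kept in 237 of 264 ranked pairs; one reaction energy alone shifts by 0.6 kcal/mol in the median, more than the 0.4 kcal/mol of a difference but short of double; agreement between the two settings is counted; the accuracy of either level is a separate matter.

For this pair the rule is off by 0.2 kcal/mol, a miss within the 0.8 kcal/mol that covers eight pairs in ten; the ranking is the same both times: the methyl member lies lower at B3LYP-D3(BJ)/def2-SVP and at ωB97M-V/def2-TZVP.

How often such an estimate holds was counted on some computed cases of the class; for further cases it may hold less often.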